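Question: what does "the barrier" of the step `c1ccc(/[CH:8]=[CH:6]/[CH:5]=[CH:2]/COC[CH:7]=[CH2:3])nc1>>c1ccc([C@@H:8]2[CH2:3][C@@H:7]3COC[C@@H:2]3[CH:5]=[CH:6]2)nc1` mean, and which numbers can be quoted for it?

The bonds to be made are C2-C7 and C8-C3. The drawing shows no bond that breaks. Instead, C7-C3, C2-C5 and C6-C8 each drop to a single bond, and C5-C6 rises to a double bond. A chain of two methylene groups around an oxygen joins C2 to C7. The product therefore has a five-membered ring holding the oxygen, fused to a six-membered ring of carbons that carries the pyridine ring. The step drawn here, read from left to right, is an intramolecular Diels-Alder reaction. The saddle point in the calculation has its ring fusion cis.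

Three questions are open. How high does this saddle point stand above the reactant? How does that height depend on the kind of energy quoted? And what do other levels of theory give on the same geometries?

Unless something else is named, an energy here is an electronic energy at ωB97M-V/def2-TZVP on geometries from B3LYP-D3(BJ)/def2-SVP in the gas phase, and a barrier is counted from the reactant at its lowest located minimum. On that convention the step has a barrier of 25.2 kcal/mol in electronic energy above the reactant at its lowest located minimum at ωB97M-V/def2-TZVP//B3LYP-D3(BJ)/def2-SVP in the gas phase.

Now the kinds of energy, one by one. With zero-point energy included, the step shows a barrier of 26.0 kcal/mol in electronic energy with zero-point energy above the reactant at its lowest located minimum at ωB97M-V/def2-TZVP//B3LYP-D3(BJ)/def2-SVP in the gas phase. Beside that number, going from electronic energy to electronic energy with zero-point energy at B3LYP-D3(BJ)/def2-SVP in the gas phase moves the barrier, counted from the reactant at its lowest located minimum, by 0.8 kcal/mol, which counts as about the same.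

The enthalpy of activation is the enthalpy difference between the saddle point and the reactant, which includes zero-point and thermal energy. The step has a barrier of 24.7 kcal/mol in enthalpy above the reactant at its lowest located minimum at ωB97M-V/def2-TZVP//B3LYP-D3(BJ)/def2-SVP in the gas phase. Beside that number, going from electronic energy to enthalpy at B3LYP-D3(BJ)/def2-SVP in the gas phase moves the barrier, counted from the reactant at its lowest located minimum, by 0.5 kcal/mol, which counts as about the same.

Next comes the free energy, with a barrier of 28.9 kcal/mol in free energy (harmonic, 1 atm) above the reactant at its lowest located minimum at ωB97M-V/def2-TZVP//B3LYP-D3(BJ)/def2-SVP in the gas phase. For the same kind of energy, going from electronic energy to free energy (harmonic, 1 atm) at B3LYP-D3(BJ)/def2-SVP in the gas phase raises the barrier, counted from the reactant at its lowest located minimum, by 3.7 kcal/mol.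

The treatment of the low modes is the next choice, and it gives a barrier of 27.9 kcal/mol in free energy (low modes after Grimme, 1 atm) above the reactant at its lowest located minimum at ωB97M-V/def2-TZVP//B3LYP-D3(BJ)/def2-SVP in the gas phase. Here too, going from electronic energy to free energy (low modes after Grimme, 1 atm) at B3LYP-D3(BJ)/def2-SVP in the gas phase raises the barrier, counted from the reactant at its lowest located minimum, by 2.7 kcal/mol.

The standard state is the last choice. The harmonic treatment then gives a barrier of 28.9 kcal/mol in free energy (harmonic, 1 M) above the reactant at its lowest located minimum at ωB97M-V/def2-TZVP//B3LYP-D3(BJ)/def2-SVP in the gas phase. With the low modes after Grimme, the step has a barrier of 27.9 kcal/mol in free energy (low modes after Grimme, 1 M) above the reactant at its lowest located minimum at ωB97M-V/def2-TZVP//B3LYP-D3(BJ)/def2-SVP in the gas phase. For these two, going from electronic energy to free energy (harmonic, 1 M) at B3LYP-D3(BJ)/def2-SVP in the gas phase raises the barrier, counted from the reactant at its lowest located minimum, by 3.7 kcal/mol, and going from electronic energy to free energy (low modes after Grimme, 1 M) at B3LYP-D3(BJ)/def2-SVP in the gas phase raises the barrier, counted from the reactant at its lowest located minimum, by 2.7 kcal/mol.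

Turning to the level of theory, keeping the structures of the saddle point and of the minima on both sides as B3LYP-D3(BJ)/def2-SVP gave them, the barrier in electronic energy above the reactant at its lowest located minimum in the gas phase is 21.8 kcal/mol at B3LYP-D3(BJ)/def2-SVP, 22.9 kcal/mol at M06-2X/6-31G(d), 20.2 kcal/mol at PBE0-D3(BJ)/def2-TZVP, 24.8 kcal/mol at ωB97X-D/def2-SVP and 25.2 kcal/mol at ωB97M-V/def2-TZVP. Taken one at a time, set against B3LYP-D3(BJ)/def2-SVP, M06-2X/6-31G(d)//B3LYP-D3(BJ)/def2-SVP raises the barrier, counted from the reactant at its lowest located minimum, by 1.2 kcal/mol, both in electronic energy in the gas phase, and set against B3LYP-D3(BJ)/def2-SVP, ωB97X-D/def2-SVP//B3LYP-D3(BJ)/def2-SVP raises the barrier, counted from the reactant at its lowest located minimum, by 3.1 kcal/mol, both in electronic energy in the gas phase. Last in this row, set against B3LYP-D3(BJ)/def2-SVP, PBE0-D3(BJ)/def2-TZVP//B3LYP-D3(BJ)/def2-SVP lowers the barrier, counted from the reactant at its lowest located minimum, by 1.6 kcal/mol, both in electronic energy in the gas phase.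

Where does the step lead? The step shows a reaction energy in electronic energy between the minima at the two ends of the path at B3LYP-D3(BJ)/def2-SVP in the gas phase that comes to -33.9 kcal/mol. It also shows a reaction energy in electronic energy between the minima at the two ends of the path at ωB97M-V/def2-TZVP//B3LYP-D3(BJ)/def2-SVP in the gas phase that comes to -39.7 kcal/mol.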